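The step as drawn is `CC[N+:4](=[CH2:7])[O-:2].CC(C)/[CH:6]=[CH:9]\C>>CC[N:4]1[CH2:7][C@H:9](C)[C@H:6](C(C)C)[O:2]1`. In the first reactant, N4 bears an ethyl group and a formal positive charge, O2 is the formally negative oxygen on that nitrogen, and C7 is a methylene end joined to N4 by a double bond. In the second reactant, C6 carries an isopropyl group and C9 a methyl group, each with one hydrogen, and the two groups are drawn on the same side of the double bond C9-C6. Two bonds form, C7-C9 and O2-C6, and a ring of five atoms closes through N4. C7-N4 drops to a single bond, and C9-C6 drops to a single bond in the same step. In the product, the ethyl group remains on N4, the methyl group on C9 and the isopropyl group on C6.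

The step drawn here, read from left to right, is a 1,3-dipolar cycloaddition of a nitrone to an alkene.

At the saddle point the reacting atoms form a ring of five atoms, and its shape is endo, with the methyl group as the reference. How high is the barrier to reach it? And what becomes of that number when the kind of energy, the method on the same geometries, or the medium is changed?

Here the level is ωB97M-V/def2-TZVP//B3LYP-D3(BJ)/def2-SVP in the gas phase, energies are told in electronic energy and a barrier is measured from the separated molecules, save where something else is named. On this footing the step carries a barrier of 15.0 kcal/mol above the separated molecules, in electronic energy at ωB97M-V/def2-TZVP//B3LYP-D3(BJ)/def2-SVP in the gas phase.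

The kind of energy is the first thing to vary. With zero-point energy included, the calculation has a barrier of 16.5 kcal/mol above the separated molecules, in electronic energy with zero-point energy at ωB97M-V/def2-TZVP//B3LYP-D3(BJ)/def2-SVP in the gas phase.

The enthalpy of activation is the difference in enthalpy between the saddle point and the separated molecules, with vibrational and thermal contributions counted alongside the electronic energy. For this step the calculation places a barrier of 15.8 kcal/mol above the separated molecules, in enthalpy at ωB97M-V/def2-TZVP//B3LYP-D3(BJ)/def2-SVP in the gas phase.

Free energy comes next, with a barrier of 30.0 kcal/mol above the separated molecules, in free energy (harmonic, 1 atm) at ωB97M-V/def2-TZVP//B3LYP-D3(BJ)/def2-SVP in the gas phase. The treatment of the low modes then gives a barrier of 30.2 kcal/mol above the separated molecules, in free energy (low modes after Grimme, 1 atm) at ωB97M-V/def2-TZVP//B3LYP-D3(BJ)/def2-SVP in the gas phase. A change of standard state brings a barrier of 28.1 kcal/mol above the separated molecules, in free energy (harmonic, 1 M) at ωB97M-V/def2-TZVP//B3LYP-D3(BJ)/def2-SVP in the gas phase. Both changes applied at once give a barrier of 28.3 kcal/mol above the separated molecules, in free energy (low modes after Grimme, 1 M) at ωB97M-V/def2-TZVP//B3LYP-D3(BJ)/def2-SVP in the gas phase.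

Now the geometries stay as they are and the electronic method is exchanged: with the saddle point and the minima on both sides kept as optimised at B3LYP-D3(BJ)/def2-SVP, the barrier in electronic energy above the separated molecules in the gas phase comes to 9.0 kcal/mol at B3LYP-D3(BJ)/def2-SVP, 8.6 kcal/mol at B3LYP-D3(BJ)/6-31G(d), 10.6 kcal/mol at M06-2X/6-31G(d), 14.4 kcal/mol at ωB97X-D/6-311+G(d,p) and 15.0 kcal/mol at ωB97M-V/def2-TZVP. Each of these can be set beside the level of the geometry itself. The pair that shares a functional comes first: set against B3LYP-D3(BJ)/def2-SVP, B3LYP-D3(BJ)/6-31G(d)//B3LYP-D3(BJ)/def2-SVP moves the barrier, counted from the separated molecules, by 0.4 kcal/mol: the two values count as about the same; both barriers are in electronic energy in the gas phase. Turning to the second functional, set against B3LYP-D3(BJ)/def2-SVP, M06-2X/6-31G(d)//B3LYP-D3(BJ)/def2-SVP raises the barrier, counted from the separated molecules, by 1.6 kcal/mol; both barriers are in electronic energy in the gas phase. With the third functional, set against B3LYP-D3(BJ)/def2-SVP, ωB97X-D/6-311+G(d,p)//B3LYP-D3(BJ)/def2-SVP raises the barrier, counted from the separated molecules, by 5.4 kcal/mol; both barriers are in electronic energy in the gas phase.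

The medium is varied last, with two solvents, each in two continuum models. For the first solvent, the barrier, counted from the separated molecules, rises by 2.9 kcal/mol on the way from the gas phase into a conductor-like polarizable continuum model of acetonitrile, at B3LYP-D3(BJ)/def2-SVP, in electronic energy. In its second model, the barrier, counted from the separated molecules, rises by 2.7 kcal/mol on the way from the gas phase into the SMD (solvation model based on density) continuum model of acetonitrile, at B3LYP-D3(BJ)/def2-SVP, in electronic energy. For the second solvent, the barrier, counted from the separated molecules, rises by 1.6 kcal/mol on the way from the gas phase into a conductor-like polarizable continuum model of toluene, at B3LYP-D3(BJ)/def2-SVP, in electronic energy. In its second model, the barrier, counted from the separated molecules, rises by 2.2 kcal/mol on the way from the gas phase into the SMD (solvation model based on density) continuum model of toluene, at B3LYP-D3(BJ)/def2-SVP, in electronic energy.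

Where does the step lead, once the ring has closed? The step has a -25.6 kcal/mol reaction energy between the minima at the two ends of the path, in electronic energy at B3LYP-D3(BJ)/def2-SVP in the gas phase. It also has a -31.8 kcal/mol reaction energy between the minima at the two ends of the path, in electronic energy at ωB97M-V/def2-TZVP//B3LYP-D3(BJ)/def2-SVP in the gas phase.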